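Which bonds have to be made and broken in `CC(C)/[CH:2]=[S+:5]/[O-:6].c1coc([CH:4]=[CH2:9])n1>>CC(C)[C@H:2]1[S:5][O:6][CH2:9][C@H:4]1c1ncco1`? Two bonds form, C2-C4 and O6-C9. None breaks outright: C2-S5 drops to a single bond, and C4-C9 drops to a single bond, while S5-O6 is drawn single on both sides of the arrow.

Now look at what carries these atoms. On the left you have a chain of three atoms: C2, which holds an isopropyl group and one hydrogen, is doubly bonded to S5, which bears a formal plus charge and is joined to O6, which bears a formal minus charge. Its partner is a vinyl group on an oxazole ring: C4 is the carbon attached to that ring, and C9 is the methylene end.

Which end of the chain goes to which end of the vinyl group? Read it off the product: C2 joins C4, the carbon with the oxazole ring, and O6 joins C9, the methylene end. What do you get? Walk around the new ring of the product: C2, S5, O6, C9, C4 and back to C2, five members, with sulfur and oxygen as neighbours. The formal charges are gone, and S5 now has two single bonds, one to C2 and one to O6. The isopropyl group stays on C2, the oxazole ring stays on C4, and both of these carbons are drawn as stereocentres. No atom leaves: everything on the left stands in the product.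

All of this happens in the same step, across one saddle point. At that saddle point the reacting atoms form a ring of five atoms, and the shape is endo. How high does it stand?

No structure was relaxed in a solvent: each number there rests on single points at the gas-phase geometries and is set against the gas phase; energies are electronic, at B3LYP-D3(BJ)/def2-SVP, the barrier counted from the complex of the two partners; 0.5 kcal/mol or less counts as about the same. For this step the calculation gives a barrier of 14.1 kcal/mol in the gas phase. For acetonitrile, the conductor-like model raises the barrier by 1.4 kcal/mol; SMD raises it by 0.5 kcal/mol: the second counts as about the same as in the gas phase. For toluene, the conductor-like model raises the barrier by 0.7 kcal/mol; SMD raises it by 0.2 kcal/mol: the second counts as about the same as in the gas phase. Of the two solvents in the conductor-like model, acetonitrile gives the higher barrier, by 0.7 kcal/mol.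

Go back now to the drawn structures, to S5 and O6 in particular. By charge is meant the IAO charge. The labelled atoms are C2, S5 and O6 of the chain and C4 and C9 of the vinyl group, and at them C2-C4 and O6-C9 form while C2-S5 and C4-C9 drop to a single bond. Signs aside, the labelled atoms bear 0.54 e less charge at the transition state than at the reactant end of the path. In every 100 steps computed alike whose labelled atoms bear over 0.10 e less charge, signs aside, at the transition state, acetonitrile in the conductor-like model lowers the barrier in 31, raises it in 34 and leaves it about the same in 35: this step belongs to the 34 with the higher barrier; in SMD acetonitrile leaves this step's barrier about the same. A basis as small as def2-SVP describes oxidised sulfur poorly. On the same geometries the more reliable ωB97M-V/def2-TZVP gives this step a gas-phase barrier of 22.9 kcal/mol.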